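Let's start with the groups on and next to the reacting atoms, and you can read them straight off the drawing: `COC(OC)[C@@:6]1([Se@@:7](C)=[O:1])CC[CH2:5]1>>COC(OC)[C:6]1=[CH:5]CC1.C[Se:7][OH:1]`. As drawn, from left to right, this step is a selenoxide syn elimination.

What sits at C6? You find a dimethoxymethyl group, Se7 and two ring carbons, one of them C5. And at Se7? A methyl group and O1, joined to selenium by a drawn double bond. C5 is a methylene carbon that carries H5 and one further hydrogen. How large is the ring in the reactant? It has four members, all of them carbon.

Now turn to the product side, where you find two separate molecules. One is `COC(OC)[C:6]1=[CH:5]CC1`, a cyclobutene with the dimethoxymethyl group on C6, while C5 carries one hydrogen. The other is `C[Se]O`, in which selenium holds a methyl group and a hydroxyl group.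

Which bonds are new, and which are gone? H5 passes from C5 to O1: H5-O1 forms and H5-C5 breaks. C6-Se7 breaks as well. C5-C6 rises to a double bond. The selenium-oxygen bond, drawn double in the reactant, is drawn single in the product.

The comparison is of electronic energies in the gas phase; the geometries come from B3LYP-D3(BJ)/def2-SVP and stay the same at both levels; by reaction energy is meant the difference between the separate, relaxed molecules of the two sides. From M06-2X/def2-TZVP to ωB97M-V/def2-TZVP this step's reaction energy goes from 4.6 kcal/mol to 6.2 kcal/mol: the reaction energy shifts by +1.6 kcal/mol. In this class, with 99 steps counted, the shift has its median at +1.0 kcal/mol; +0.6 kcal/mol to +1.4 kcal/mol holds eight of ten; this step, one of those counted, lies over that span. For a further step in this class, the estimate of the reaction energy at ωB97M-V/def2-TZVP is the value at M06-2X/def2-TZVP plus 1.0 kcal/mol, with a margin of 0.4 kcal/mol (how far that span reaches from its median); such a margin covers the move from one level to the other and says nothing of the error left at the second. For this step the rule yields 4.6 kcal/mol plus 1.0 kcal/mol, that is 5.6 kcal/mol, against 6.2 kcal/mol at ωB97M-V/def2-TZVP, a gap of 0.6 kcal/mol, outside the margin.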